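`CO[B:4](OC)[CH2:8][C:9]#[CH:6].CC(=O)OC[CH:7]=[O:3]>>CO[B:4](OC)[O:3][C@H:7](COC(C)=O)[CH:6]=[C:9]=[CH2:8]`

`CO[B:4](OC)[CH2:8][C:9]#[CH:6].CCC[CH:7]=[O:3]>>CCC[C@H:7]([CH:6]=[C:9]=[CH2:8])[O:3][B:4](OC)OC`

The pair shown is made of two reactions of a single class: each time, from left to right as drawn, a propargylboration of an aldehyde, in which the far end of the triple bond takes the carbonyl carbon over a ring of six.

Note to self: both members start from the same boron partner, `[CH:6]#[C:9][CH2:8][B:4](OC)OC`. Its methylene carbon C8 carries B4, B4 has two methoxy groups, and C8 is attached to C9, which is triple-bonded to the terminal carbon C6. The other left-hand molecule is an aldehyde, with C7 double-bonded to O3 and carrying one hydrogen. In the acetoxymethyl member, C7 also bears the acetoxymethyl group; in the propyl member, it bears the propyl group.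

Each right-hand side is a single molecule. O3 links B4 to C7, and C7 is also bonded to C6 of a terminal allene, a chain running C6, C9, C8 with two double bonds. The bond changes are the same in both members. Two bonds form, C6-C7 and B4-O3, and C8-B4 breaks. O3-C7 drops to a single bond, C9-C8 rises to a double bond, and C6-C9 goes from triple to double.

The one changed group sits directly on C7, an atom whose bonds change, on both sides of the arrow: on the carbonyl carbon at left, and on the carbon bearing O3 and C6 at right. Each group is joined to C7 through a methylene. Beyond it, the acetoxymethyl member has the ester oxygen and acetyl unit, and the propyl member has two chain carbons.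

The four reaction energies are electronic energies, computed for the gas phase; reaction energies are ranked with their signs, the more negative being the lower, and not ranked at 1.0 kcal/mol or less apart; either member's reaction energy is a difference between the separate, relaxed molecules of the two sides: right-hand side less left-hand side; the same structures, those optimised at B3LYP-D3(BJ)/def2-SVP, are used at both levels.

At B3LYP-D3(BJ)/def2-SVP the reaction energy of the acetoxymethyl member is -51.8 kcal/mol and that of the propyl member -47.5 kcal/mol: the acetoxymethyl member is lower in reaction energy by 4.3 kcal/mol.

At ωB97M-V/def2-TZVP, -47.1 kcal/mol is computed as the reaction energy of the acetoxymethyl member, -43.5 kcal/mol as that of the propyl member, so that the acetoxymethyl member lies 3.6 kcal/mol lower.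

The difference, the propyl member's reaction energy less the acetoxymethyl member's, is itself a reaction energy: that of a formal exchange, the propyl member's reaction run forwards and the acetoxymethyl member's run backwards.

The acetoxymethyl member's reaction energy shifts by +4.7 kcal/mol between B3LYP-D3(BJ)/def2-SVP and ωB97M-V/def2-TZVP; the propyl member's shifts by +4.0 kcal/mol; the difference between the two changes by 0.7 kcal/mol, from +4.3 kcal/mol to +3.6 kcal/mol.

From 41 reactions of this class 37 pairs were formed and counted: signs aside, the median is 3.8 kcal/mol for a reaction energy's shift and 0.5 kcal/mol for a difference's change, and 1.5 kcal/mol bounds the change in eight pairs out of ten; ranking is possible at B3LYP-D3(BJ)/def2-SVP for 26 pairs: at ωB97M-V/def2-TZVP the ranking comes out the same in 24, opposite in none, too close to call in 2; the pairs counted for the class include this pair.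

In the case of one more pair from this class, the difference at ωB97M-V/def2-TZVP can be put equal to the one at B3LYP-D3(BJ)/def2-SVP, a rule that is off by 1.5 kcal/mol or less eight times out of ten; the lower member stays the lower in 24 of 26 pairs that can be ranked; a difference changes by 0.5 kcal/mol in the median, a reaction energy on its own shifts by 3.8 kcal/mol: at least twice as much; whether either level is right in itself, these counts do not say.

Held against that rule, this pair's difference changes by 0.7 kcal/mol, within the rule's 1.5 kcal/mol; the acetoxymethyl member stays the lower member, at B3LYP-D3(BJ)/def2-SVP and at ωB97M-V/def2-TZVP.

How often such an estimate holds was counted on some computed cases of the class; for further cases it may hold less often.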